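In `CN(C)C(=O)[C:1]#[C:2][CH2:7][O:9][CH:5]=[CH2:3]` the triple bond between C1 and C2 carries a dimethylamide group on C1 and the methylene carbon C7 on C2. C7 is bonded to the ether oxygen O9, and O9 is bonded to the vinyl carbon C5, whose partner C3 is a terminal methylene carbon. Going from C1 through C2, C7, O9 and C5 to C3 gives a chain of six atoms with an open gap between its two ends. The product `CN(C)C(=O)[C:1]([CH2:3][CH:5]=[O:9])=[C:2]=[CH2:7]` has that gap closed and the chain cut in the middle. C3-C1 forms. O9-C7 breaks. C5-O9 rises to a double bond, so the vinyl ether ends as an aldehyde. C7-C2 rises to a double bond as well, C2-C1 is drawn double in the product, and C1, C2 and C7 make up an allene. C3-C5 drops to a single bond. At the transition state the reacting atoms form a ring of six atoms.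

From these structures the forecaster expected a single pericyclic event with no intermediate. The forecaster reasoned that the new carbonyl group supplies the driving force, and that the allene could arise from the alkyne with no charge separation that would call for separate steps. On the sequence, the forecaster argued that the lone pairs on oxygen would support positive character growing at C7, which is mistaken, since O9 is the atom leaving C7 and draws electrons away from it; on that premise it expected the carbon-oxygen bond to give way ahead of the closing carbon-carbon bond. The forecaster judged the energy release to be moderate and so expected a transition state midway along the path. For the barrier it reasoned that the amide group should make C1 a somewhat better acceptor for the vinyl terminus, mistaking C1 for the carbon that the amide makes electrophilic, which is the far carbon C2; on that reasoning it took a little off the value it thought usual for acyclic ethers of this kind.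

Two conventions come before the numbers: by bond order is meant the Wiberg bond order in the IAO basis, by charge the IAO charge, and what follows is electronic energy at B3LYP-D3(BJ)/def2-SVP in the gas phase wherever nothing else is named, with each barrier counted from the minimum at the reactant end of the path. The path is followed from the reactant end, with the gap between the chain ends and the ether link at C7 as the things to watch. On the way up to the saddle point, 23% into the stretch of the path in which the bonds change, the electronic energy at B3LYP-D3(BJ)/def2-SVP in the gas phase stands at 23.5 kcal/mol above the minimum at the reactant end of the path; C3-C1 is 2.37 Å long (bond order 0.15), O9-C7 is 1.62 Å long (0.74). How high is the top? The saddle point stands at a barrier of 27.8 kcal/mol in electronic energy above the minimum at the reactant end of the path at B3LYP-D3(BJ)/def2-SVP in the gas phase; a single-point energy on the same geometry gives a barrier of 32.5 kcal/mol in electronic energy above the minimum at the reactant end of the path at ωB97M-V/def2-TZVP//B3LYP-D3(BJ)/def2-SVP in the gas phase. On this height, the blind forecast of 28.0 kcal/mol for the barrier in electronic energy above the minimum at the reactant end of the path at B3LYP-D3(BJ)/def2-SVP in the gas phase came out 0.2 kcal/mol too high, which counts as a hit. Where along the bond changes does the top lie? The transition state comes at 40% of the stretch of the path in which the bonds change. The blind forecast that the transition state would be central does not hold: judged by how far the bond changes have come, the transition state is early. The next thing to look at is each of the two bonds at its own midpoint: O9-C7 is half changed at 41% of the stretch of the path in which the bonds change, and C3-C1 is half changed at 52% of that stretch. As for their sequence, the blind forecast that O9-C7 would change before C3-C1 along the path has the numbers leaning its way: they put O9-C7 ahead, though not by enough on every measure for a firm call. What remains is the product end, where the same two distances and the energy are read once more: 97% into the stretch of the path in which the bonds change, the electronic energy at B3LYP-D3(BJ)/def2-SVP in the gas phase stands at 2.7 kcal/mol below the minimum at the reactant end of the path; C3-C1 is 1.58 Å long (bond order 0.91), O9-C7 is 2.38 Å long (0.04). Regarding the shape of the whole profile, the blind forecast that the path would run in one stage holds: the path runs in one stage.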